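What could the forecaster see? The two reactants, `C[C:4](C)=[CH:9][C:8](O)=[C:7]=O` and `[CH2:2]=[CH2:6]`, the product `C[C:4]1(C)[CH2:6][CH2:2][C:7](=O)[C:8](O)=[CH:9]1`, and the list of bonds that change. What could it not see? Any number from the calculation.

I read the structures myself. C4 carries two methyl groups and is doubly bonded to C9. C9 is singly bonded to C8, which carries the hydroxy group. C8 is doubly bonded to C7, and C7 is doubly bonded to an oxygen. The other reactant is two methylene carbons, C2 and C6, joined by a double bond. In the product there is a ring of six atoms. C4-C6 forms. C2-C7 forms. C6-C2 drops to a single bond. C8-C7 drops to a single bond. C8-C9 rises to a double bond. C4-C9 drops to a single bond. That is the whole bookkeeping. I commit to it and go on.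

Now the forecast. The forecaster reasoned that the two termini of the four-carbon chain differ strongly. It reasoned that C7 is electron-poor and unencumbered, so that it should be the natural place of attack for a carbon of the two-carbon partner. The forecaster thought that the hydroxy group on C8 would take away hardly any of that electrophilic character. The forecaster judged C4 to be the encumbered and the less electrophilic terminus, since it bears two methyl groups. It therefore expected C2-C7 to be the short contact at the transition state and C4-C6 to be the long one. On the barrier, the forecaster argued that the reactive C7 and the hydroxy group should bring it down. It also reasoned that the two methyl groups, the shape demanded of the chain and the unactivated two-carbon partner would take some of that advantage back. On position, the forecaster pictured the forming bonds as intermediate between the two sides, so it expected a central transition state.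

Next, the calculation. I ask about geometry before anything else. How close are the two pairs of carbons? The saddle point shows C4-C6 at 2.36 Å and C2-C7 at 2.19 Å at the transition state.

How far has the bonding changed there? A word on the measures: the charges are IAO charges and the bond orders are of Wiberg's kind, in the IAO basis, at B3LYP-D3(BJ)/def2-SVP on the data set's geometries. On the two forming bonds: C4-C6 has made 30% of its change in bond order at the transition state, and C2-C7 has made 35% of its change in bond order. The calculation also gives a synchronicity of 0.92 at the transition state. The double bond between the two methylene carbons shows a bond order of 1.56 for C6-C2 at the transition state.

Now I need energies. The convention: barriers are counted from the separate reactants, each as the data set optimised it on its own; unless something else is named they are given in electronic energy, in the gas phase, at B3LYP-D3/TZVP. The energies are the RGD1 data set's own, at B3LYP-D3/TZVP; the set assigned the saddle point to this reaction with a trained classifier and reports no path followed from it at a DFT level; bond orders and charges are ours, at B3LYP-D3(BJ)/def2-SVP on the data set's geometries. How high is the climb? The calculation gives a barrier of 18.2 kcal/mol in electronic energy at B3LYP-D3/TZVP in the gas phase (above the separate reactants, each as the data set optimised it on its own). What does closing the ring give back? The calculation gives a reaction energy of -61.7 kcal/mol in electronic energy at B3LYP-D3/TZVP in the gas phase (between the molecules of the two sides, each as the data set optimised it on its own). And the way back? For that the calculation gives a reverse barrier in electronic energy at B3LYP-D3/TZVP in the gas phase (above the product as the data set optimised it on its own) that comes to 79.8 kcal/mol.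

The verdicts, one item each. On the contact at the dimethyl terminus: the blind forecast of 2.60 Å for C4-C6 at the transition state came out 0.24 Å too long. On the contact at C7: the forecast of 2.05 Å for C2-C7 came out 0.14 Å too short, which counts as a hit. On the position of the saddle point: the blind forecast that the transition state would be central does not hold: the transition state is early. On the barrier: the blind forecast of 19.0 kcal/mol for the barrier in electronic energy at B3LYP-D3/TZVP in the gas phase (above the separate reactants, each as the data set optimised it on its own) came out 0.8 kcal/mol too high, which counts as a hit.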